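The groups at the reacting atoms can be read off the drawing: `COC(=O)[c:8]1[n:4][n:9][cH:10][n:6][n:1]1.CC(C)(C)[C:7]#[CH:3]>>COC(=O)[C@:8]12[N:4]=[N:9][C@H:10]([N:6]=[N:1]1)[C:7](C(C)(C)C)=[CH:3]2`. As drawn, from left to right, this step is a Diels-Alder reaction of an azine with an alkyne. The azine is `COC(=O)[c:8]1[n:4][n:9][cH:10][n:6][n:1]1`, a six-membered ring of four nitrogens and two carbons, with C8 and C10 opposite each other. C8 carries a methyl ester group and has N1 and N4 as its ring neighbours; C10 carries a hydrogen and has N6 and N9 as its ring neighbours. The alkyne is `CC(C)(C)[C:7]#[CH:3]`, with a hydrogen on its end carbon C3 and a tert-butyl group on C7. Two bonds form: C8-C3 joins the hydrogen-bearing alkyne end to the ester-bearing ring carbon, and C10-C7 joins the tert-butyl-bearing end to the ring carbon with the hydrogen. C3-C7 changes from a triple bond to a double bond. In the ring, C8-N1, C8-N4, N6-C10 and N9-C10 drop to single bonds, and N1-N6 and N4-N9 rise to double bonds. The product `COC(=O)[C@:8]12[CH:3]=[C:7](C(C)(C)C)[C@H:10]([N:9]=[N:4]1)[N:6]=[N:1]2` is a bicyclic ring system with C8 and C10 as bridgeheads, linked by three two-atom bridges, each with a double bond. Each bridgehead now has four single bonds: C8 to the ester carbon, N1, N4 and C3, and C10 to its hydrogen, N6, N9 and C7. The two barriers told here count from the separated molecules; in this class two molecules meet at the saddle point; all at B3LYP-D3(BJ)/def2-SVP in the gas phase, the geometries and harmonic frequencies too. To the electronic barrier is added the change in zero-point energy, the energy that a molecule's vibrations keep even at absolute zero. The electronic barrier of this step, 9.9 kcal/mol, becomes 10.8 kcal/mol with zero-point energy: the correction amounts to +0.9 kcal/mol. The class is counted over 182 steps: their median correction is +1.1 kcal/mol, and four in five of them fall between +0.8 kcal/mol and +1.5 kcal/mol; the step told here lies inside that range. Expect a further step's barrier with zero-point energy to be its electronic barrier plus 1.1 kcal/mol, with a margin of 0.4 kcal/mol, as in at least four of five counted steps of the class. Here: 11.0 kcal/mol by the sum, 10.8 kcal/mol by the calculation: 0.2 kcal/mol apart, inside the margin.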